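Put yourself where the forecaster stood. It could see the structures, the bonds that change, the level, the medium and the question asked, and it could see no number of the calculation. Here is what lay in front of it: `C1CC([C:10]([CH:7]=[C:3]=[O:6])=[O:5])C1.C[CH:1]=[O:9]>>C[C@H:1]1[O:5][C:10](C2CCC2)=[CH:7][C:3](=[O:6])[O:9]1`.

As drawn, from left to right, this step is a [4+2] cycloaddition of an alpha-oxoketene with a carbonyl compound to a 1,3-dioxin-4-one.

Partner A is `[O:6]=[C:3]=[CH:7][C:10](=[O:5])C1CCC1`, which bears C3, O5, O6, C7 and C10, and partner B is `C[CH:1]=[O:9]`, which bears C1 and O9.

What can you read off the drawing? Look at partner A first. C3 is the ketene carbon, with O6 on it and C7 beside it, and C10 carries O5 and the cyclobutyl ring. Partner B is the aldehyde, in which C1 carries a methyl group and is doubly bonded to O9. Now follow the chain O5, C10, C7, C3. Its two ends are the atoms that find new partners. Two bonds form, O5-C1 and C3-O9. C10-C7 rises to a double bond, while O5-C10, C7-C3 and C1-O9 each drop to a single bond. The product as drawn carries a new six-membered ring with two oxygens in it.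

What would you make of this with no numbers at hand? The forecaster pictured C3 as strongly electrophilic, with an orbital open in the plane of the ketene. It reasoned that the lone pairs of O9 could donate into C3 with little distortion. The forecaster judged O5 a weak nucleophile and C1 a modest electrophile. So C3-O9 should be well developed at the transition state, and O5-C1 should still be long. How high should the climb be? The forecaster argued that an unactivated aldehyde and the lost freedom of two molecules should push the barrier up. It reasoned that attack in the plane of the ketene should spare much of the distortion cost. The forecaster concluded with one figure for the barrier and one length for each forming bond. The forecaster concluded from its two lengths that the transition state would be central.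

Now leave the forecast and take the calculation. Start with the geometry of the saddle point, which has a single imaginary frequency of 124i cm-1. How long is the O5-C1 contact there? The path ends with O5-C1 measuring 1.43 Å at the product end of the path, and the optimised saddle point has O5-C1 measuring 2.30 Å at the transition state. The forecast of 2.35 Å for O5-C1 is 0.05 Å longer than the calculated value and counts as a hit. And C3-O9? The product carries C3-O9 measuring 1.38 Å at the product end of the path, while the saddle point has C3-O9 measuring 2.12 Å at the transition state. The forecast of 1.75 Å for C3-O9 is 0.37 Å shorter than the calculated value. What does the motion across the saddle point look like? Of the stretching of the two forming bonds in the imaginary mode, O5-C1 makes up 29%, and of the stretching of the two forming bonds in the imaginary mode, C3-O9 makes up 71%.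

How high is that point, then? Before any energy, fix the terms: energies are given in electronic energy at ωB97M-V/def2-TZVP//B3LYP-D3(BJ)/def2-SVP in the gas phase, unless something else is named, and a barrier is counted from the separated molecules. Keeping the structures of the saddle point and of the minima on both sides as B3LYP-D3(BJ)/def2-SVP gave them, the barrier in electronic energy above the separated molecules in the gas phase is 2.9 kcal/mol at M06-2X/6-31G(d), 5.1 kcal/mol at ωB97X-D/6-311+G(d,p) and 4.2 kcal/mol at ωB97M-V/def2-TZVP. The blind forecast of 12.0 kcal/mol for the barrier in electronic energy above the separated molecules at ωB97M-V/def2-TZVP//B3LYP-D3(BJ)/def2-SVP in the gas phase lies 7.8 kcal/mol over the calculated value. Beyond the barrier lies the product side, with a reaction energy of -32.5 kcal/mol in electronic energy between the separate, relaxed molecules of the two sides at ωB97M-V/def2-TZVP//B3LYP-D3(BJ)/def2-SVP in the gas phase.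

What does the saddle point cost each partner? The electronic distortion energy of partner A at B3LYP-D3(BJ)/def2-SVP in the gas phase, 13.4 kcal/mol, is larger than that of partner B, 1.0 kcal/mol. Set beside this is an electronic interaction energy of -15.2 kcal/mol between the two distorted partners at the transition state at B3LYP-D3(BJ)/def2-SVP in the gas phase.

The electronic side needs its own convention: by bond order is meant the Wiberg bond order in the IAO basis, by charge the IAO charge, at B3LYP-D3(BJ)/def2-SVP. Has charge moved between the partners? Partner A has taken up 0.07 e of charge at the transition state, and partner B has given up 0.07 e of charge at the transition state. Among the bonds already present, partner A shows an O5-C10 bond order of 1.68 at the transition state, a C10-C7 bond order of 1.15 and a C7-C3 bond order of 1.50, and partner B shows a C1-O9 bond order of 1.75. The two new bonds carry an O5-C1 bond order of 0.11 and a C3-O9 bond order of 0.19. How far have they come? O5-C1 stands at 11% of its change in bond order, and C3-O9 stands at 19% of its change in bond order. The two forming bonds have made 15% of their change in bond order on average. The blind forecast that the transition state would be central does not hold: the transition state is early.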